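`C[N:7]=[N+:9]=[N-:2].c1coc(C[C:8]#[CH:5])n1>>C[n:7]1[n:9][n:2][cH:5][c:8]1Cc1ncco1`

`C=CC[N:7]=[N+:9]=[N-:2].c1coc(C[C:8]#[CH:5])n1>>C=CC[n:7]1[n:9][n:2][cH:5][c:8]1Cc1ncco1`

Read from left to right, both reactions drawn here are of one class: each is a 1,3-dipolar cycloaddition of an azide to an alkyne.

The methyl member and the allyl member differ in one group, the substituent on N7 of the azide: a methyl group in the methyl member, an allyl group in the allyl member. That group sits directly on N7, a reacting atom that gains a bond. In the allyl group, a methylene carbon joins N7 to a carbon-carbon double bond, which stands unchanged in the product. In each azide the chain of three nitrogens runs N7, N9, N2, with a formal positive charge on N9 and a formal negative charge on N2. The partner is the same in both reactions: a terminal alkyne whose end carbon C5 bears hydrogen and whose inner carbon C8 is joined through a methylene group to an oxazole ring, at the ring carbon between oxygen and nitrogen. Two bonds form, N7-C8 and N2-C5, and no bond breaks. C8-C5, a triple bond in the alkyne, becomes a ring bond of the product, and N9-N2 also passes from the azide into the ring. Each product is a triazole, a five-membered ring of N7, N9, N2, C5 and C8. In it, C5 bears hydrogen, and C8 carries the methylene-linked oxazole, next to the methyl or allyl group on N7.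

Either member's barrier starts from the separated molecules; each structure is the one optimised at B3LYP-D3(BJ)/def2-SVP, whatever the level of its energy; at 1.0 kcal/mol or less a gap counts as too close to call; every barrier below is an electronic energy in the gas phase. The methyl member comes to a barrier of 10.9 kcal/mol at B3LYP-D3(BJ)/def2-SVP, the allyl member to one of 9.2 kcal/mol; the allyl member's is the lower by 1.7 kcal/mol. At ωB97M-V/def2-TZVP, the methyl member has a barrier of 17.6 kcal/mol and the allyl member one of 16.5 kcal/mol, a gap of 1.1 kcal/mol with the allyl member as the lower. The barriers move by +6.7 kcal/mol for the methyl member and by +7.3 kcal/mol for the allyl member between B3LYP-D3(BJ)/def2-SVP and ωB97M-V/def2-TZVP; the gap, the allyl member's barrier less the methyl member's, goes from -1.7 kcal/mol to -1.1 kcal/mol: a move of 0.6 kcal/mol. Over 420 counted pairs, made of 327 reactions of this class, 6.0 kcal/mol is the median size of a barrier's move and 0.4 kcal/mol that of a gap's; eight of ten gaps move by 0.7 kcal/mol or less; 226 of the pairs have a gap that is called at B3LYP-D3(BJ)/def2-SVP: at ωB97M-V/def2-TZVP the order is kept in 192 of these, turned round in 1 and too close to call in 33; the count takes in this pair too. As for a further pair of this class, the estimate of the gap at ωB97M-V/def2-TZVP is the gap at B3LYP-D3(BJ)/def2-SVP, to within 0.7 kcal/mol in eight cases of ten; the barriers themselves move at least twice as far: 6.0 kcal/mol in the median against 0.4 kcal/mol; the 0.7 kcal/mol comes from the spread of the gaps' moves and says nothing of the error of either level. Worked on this pair: a move of 0.6 kcal/mol, within the allowance of 0.7 kcal/mol; the pair's order holds: the allyl member has the lower barrier at B3LYP-D3(BJ)/def2-SVP and at ωB97M-V/def2-TZVP.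

How often such an estimate holds was counted on some computed cases of the class; for further cases it may hold less often.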